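Reading the groups off `C[C:4](=O)[N:8](C)/[C:2](C)=[N:9]/C(F)F>>C[C:4](=O)[N:9](C(F)F)/[C:2](C)=[N:8]/C`: C4 is the carbonyl carbon of an acetyl group, N8 bears a methyl group, N9 bears a difluoromethyl group, and C2, the carbon between the two nitrogens, bears a methyl group. The step drawn here, read from left to right, is a 1,3-shift of an acyl group between the two nitrogens of an amidine.

Reactant, atom by atom. The acetyl group sits on N8, joined through C4-N8. N8 has three neighbours, C4, its methyl carbon and C2, all by single bonds, and it has no hydrogen. C2 also has three neighbours: N8, its methyl carbon and N9, with the double bond going to N9. N9 has two neighbours, C2 and the carbon of the difluoromethyl group, and it has no hydrogen either. That carbon bears two fluorines and one hydrogen, so the fluorines stand on the atom next to N9, on no reacting atom themselves. Neither molecule has a ring as drawn, and neither has a formal charge. The two are isomers.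

Four bonds change, all among C4, N8, C2 and N9. C4-N9 forms and C4-N8 breaks. N8-C2 rises to a double bond and C2-N9 drops to a single bond. The bonds outside this set remain as drawn: the carbonyl bond at C4, the bond from C4 to its methyl group, the bond from C2 to its methyl group, and the bonds from each nitrogen to its own alkyl group.

What is new in the product, `C/[N:8]=[C:2](\C)[N:9]([C:4](C)=O)C(F)F`: N9 now has three neighbours, C4, C2 and the difluoromethyl carbon, and N8 has two, its methyl carbon and C2, to which it is double-bonded.

In this class one molecule passes through the saddle point; level, geometries and harmonic frequencies: B3LYP-D3(BJ)/def2-SVP; an ideal gas, 298.15 K, 1 atm; barriers count from the reactant at its lowest located minimum. Added here are the changes in zero-point energy and thermal enthalpy and the entropy term, which is minus the temperature times the change in entropy. The barrier goes from 28.9 kcal/mol in electronic energy to 27.1 kcal/mol in free energy: by -1.8 kcal/mol. Over 59 counted reactions of the class: a median of -1.3 kcal/mol, -2.1 kcal/mol to -0.5 kcal/mol for four in five; here it lies inside that range. Among these reactions a correction of -1.3 kcal/mol brought the electronic barrier to the one in free energy, within a margin of 0.8 kcal/mol, in at least four cases in five. Here: 28.9 kcal/mol less 1.3 kcal/mol leaves 27.6 kcal/mol, against 27.1 kcal/mol computed: 0.5 kcal/mol apart, inside the margin.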